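Structures alone open this case: `C[C@H:6](c1c(F)c(F)c(F)c(F)c1F)/[CH:4]=[CH:1]\[CH:3]=[CH2:8]>>C/[C:6](c1c(F)c(F)c(F)c(F)c1F)=[CH:4]/[CH:1]=[CH:3]\[CH3:8]`. As drawn, from left to right, this step is a [1,5]-sigmatropic hydrogen shift. The forecaster thought of reach before anything else. It reasoned that rotation about C6-C4 would bring H6 over the diene and within reach of C8. The forecaster pictured a cyclic arrangement with H6 bridging C6 and C8.

The forecaster judged that the substituents on C6 would matter in two ways. It reasoned that a methyl group and a pentafluorophenyl group on that carbon would make the breaking bond tertiary, benzylic and comparatively weak. The electron-poor fluorinated ring should stabilize the partial radical or carbanion-like character expected at C6 in the transition state. The forecaster assumed that C6 would end in a double bond conjugated with the ring, while the migrating hydrogen would end on a terminal methyl carbon with nothing new to stabilize it. The forecaster concluded that the step would be clearly exothermic. A transition state displaced toward the reactant should come with that, the breaking bond stretched less than the forming one. The forecaster argued that the weakened benzylic bond and the stabilizing aryl group would bring the barrier below that of an unsubstituted parent of this type. At the end of this reasoning the forecaster expected one definite barrier, one definite length for each of the two bonds to H6, and an early transition state.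

The drawings themselves fix what must change. H6-C6 breaks and H6-C8 forms. C6-C4 and C1-C3 rise to double bonds, while C4-C1 and C3-C8 drop to single bonds. The terminal carbon C8 becomes a methyl group.

The energies are the place to begin with the calculation. Here the level is ωB97M-V/def2-TZVP//B3LYP-D3(BJ)/def2-SVP in the gas phase, energies are told in electronic energy and a barrier is measured from the reactant at its lowest located minimum, save where something else is named. Between the two ends of the step the calculation places a reaction energy of -4.0 kcal/mol in electronic energy between the reactant and the product, each at its lowest located minimum at ωB97M-V/def2-TZVP//B3LYP-D3(BJ)/def2-SVP in the gas phase. The climb to the saddle point comes out as a barrier of 39.8 kcal/mol in electronic energy above the reactant at its lowest located minimum at ωB97M-V/def2-TZVP//B3LYP-D3(BJ)/def2-SVP in the gas phase. The blind forecast of 31.0 kcal/mol for the barrier in electronic energy above the reactant at its lowest located minimum at ωB97M-V/def2-TZVP//B3LYP-D3(BJ)/def2-SVP in the gas phase lies 8.8 kcal/mol under the calculated value.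

This saddle point has a single imaginary frequency of 1549i cm-1. The path has a single stage. The breaking bond is the next question. Its stretch runs from H6-C6 at 1.10 Å at the reactant end of the path to H6-C6 at 1.46 Å at the transition state. The forecast of 1.36 Å for H6-C6 is 0.10 Å shorter than the calculated value and counts as a hit.

The forming bond comes next. The optimised structures give H6-C8 at 1.10 Å at the product end of the path, and the saddle point holds H6-C8 at 1.44 Å at the transition state. The forecast of 1.52 Å for H6-C8 is 0.08 Å longer than the calculated value and counts as a hit. H6-C8 at the transition state, 1.44 Å, and H6-C6, 1.46 Å, are about the same.

Distances are one measure of the saddle point, and its electronic structure is another. By bond order is meant the Wiberg bond order in the IAO basis, by charge the IAO charge, at B3LYP-D3(BJ)/def2-SVP. Around the migrating hydrogen the computed values are H6-C6 with a bond order of 0.44 at the transition state and H6-C8 with a bond order of 0.46. In the carbon chain, the atoms next to C6 give C6-C4 with a bond order of 1.29 and C4-C1 with a bond order of 1.51. The remaining stretch of the chain has C1-C3 with a bond order of 1.41 and C3-C8 with a bond order of 1.41. The migrating hydrogen itself carries 0.15 e on H6 at the reactant end of the path and 0.14 e on H6 at the transition state. The receiving carbon has -0.28 e on C8 at the reactant end of the path and -0.34 e on C8 at the transition state.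

How far has each bond come at the saddle point? Along the path H6-C6 and H6-C8 change together. Of the stretching of the two forming and breaking bonds in the imaginary mode, H6-C6 makes up 51%. H6-C6 has made 52% of its change in bond order at the transition state, and H6-C8 has made 48% of its change in bond order. On average the two forming and breaking bonds stand at 50% of their change in bond order. The blind forecast that the transition state would be early does not hold: the transition state is central.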